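In `CCO[C:4]([CH2:3][O:1][CH:8]=[CH2:5])=[CH2:6]` the ether oxygen O1 links a vinyl group, C8 and C5, to the methylene carbon C3. C3 is bonded to C4, which bears an ethoxy group and a terminal methylene, C6. To reach `CCO[C:4](=[CH2:3])[CH2:6][CH2:5][CH:8]=[O:1]`, C5-C6 forms and O1-C3 breaks. C8-O1 rises to a double bond, as does C3-C4. C5-C8 drops to a single bond, and so does C4-C6. The ethoxy group stays on C4, next to a double bond on both sides of the equation. At the transition state the reacting atoms form a ring of six atoms in the boat shape.

The forecaster reasoned that a boat would cost extra energy over a chair. It thought that the ethoxy group on C4 should steady positive character developing there, and that this should take something off the barrier, but the premise is mistaken, since such charge falls on the ends of the allyl unit, C3 and C6, and not on its middle carbon. For the reaction energy, the forecaster argued that trading a carbon-oxygen single bond and a carbon-carbon double bond for a carbon-oxygen double bond and a carbon-carbon single bond should release energy. It expected the ethoxy group to add nothing of weight, since its conjugation would remain on both sides.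

On conventions, what follows is electronic energy at ωB97M-V/def2-TZVP on geometries from B3LYP-D3(BJ)/def2-SVP in the gas phase wherever nothing else is named, with each barrier counted from the reactant at its lowest located minimum. For the step as a whole the calculation gives a -18.9 kcal/mol reaction energy in electronic energy between the separate, relaxed molecules of the two sides at ωB97M-V/def2-TZVP//B3LYP-D3(BJ)/def2-SVP in the gas phase. The blind forecast of -18.0 kcal/mol for the reaction energy in electronic energy between the separate, relaxed molecules of the two sides at ωB97M-V/def2-TZVP//B3LYP-D3(BJ)/def2-SVP in the gas phase came out 0.9 kcal/mol too high, which counts as a hit. The boat saddle point stands at a barrier of 40.9 kcal/mol in electronic energy above the reactant at its lowest located minimum at ωB97M-V/def2-TZVP//B3LYP-D3(BJ)/def2-SVP in the gas phase. As to this height, the blind forecast of 32.0 kcal/mol for the barrier in electronic energy above the reactant at its lowest located minimum at ωB97M-V/def2-TZVP//B3LYP-D3(BJ)/def2-SVP in the gas phase came out 8.9 kcal/mol too low.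

The same saddle point can be quoted in other kinds of energy. Adding the zero-point term leads to a barrier of 39.6 kcal/mol in electronic energy with zero-point energy above the reactant at its lowest located minimum at ωB97M-V/def2-TZVP//B3LYP-D3(BJ)/def2-SVP in the gas phase. Thermal terms then yield a barrier of 39.0 kcal/mol in enthalpy above the reactant at its lowest located minimum at ωB97M-V/def2-TZVP//B3LYP-D3(BJ)/def2-SVP in the gas phase. With the entropy included comes a barrier of 41.0 kcal/mol in free energy (harmonic, 1 atm) above the reactant at its lowest located minimum at ωB97M-V/def2-TZVP//B3LYP-D3(BJ)/def2-SVP in the gas phase. In the treatment of low modes after Grimme, the entropy of each vibration lies between that of a harmonic oscillator and that of a free rotor, closer to the rotor the softer the vibration, while zero-point energy and enthalpy stay harmonic. This treatment produces a barrier of 40.5 kcal/mol in free energy (low modes after Grimme, 1 atm) above the reactant at its lowest located minimum at ωB97M-V/def2-TZVP//B3LYP-D3(BJ)/def2-SVP in the gas phase. The other standard state brings a barrier of 40.5 kcal/mol in free energy (low modes after Grimme, 1 M) above the reactant at its lowest located minimum at ωB97M-V/def2-TZVP//B3LYP-D3(BJ)/def2-SVP in the gas phase.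

Next the level of theory is varied: with the saddle point and the minima on both sides kept as optimised at B3LYP-D3(BJ)/def2-SVP, the barrier in electronic energy above the reactant at its lowest located minimum in the gas phase comes to 34.3 kcal/mol at B3LYP-D3(BJ)/def2-SVP, 36.7 kcal/mol at B3LYP/6-31G(d), 32.3 kcal/mol at B3LYP-D3(BJ)/6-31G(d), 38.2 kcal/mol at PBE0-D3(BJ)/def2-SVP and 40.9 kcal/mol at ωB97M-V/def2-TZVP. The medium comes at the end. For the polar solvent, going from the gas phase to the SMD (solvation model based on density) continuum model of acetonitrile at B3LYP-D3(BJ)/def2-SVP, in electronic energy, lowers the barrier, counted from the reactant at its lowest located minimum, by 1.3 kcal/mol. For the other solvent, going from the gas phase to the SMD (solvation model based on density) continuum model of toluene at B3LYP-D3(BJ)/def2-SVP, in electronic energy, moves the barrier, counted from the reactant at its lowest located minimum, by 0.7 kcal/mol, which counts as about the same.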